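How far along its path does the saddle point of this allyl sulfoxide step lie, and where does that stand among the steps of its class?

Let us begin with the ring of atoms in which the bonds change, and for that we need the reaction as drawn: `CC(=O)OC[S@:1]([CH2:8][CH:2]=[CH2:5])=[O:6]>>CC(=O)OC[S:1][O:6][CH2:5][CH:2]=[CH2:8]`. As drawn, from left to right, this step is a [2,3]-sigmatropic rearrangement of an allylic sulfoxide or selenoxide (the Mislow-Evans type). At the saddle point the reacting atoms form a ring of five atoms: S1, O6, C5, C2 and C8.

Let us go round those atoms one at a time, starting from the reactant. S1 is the sulfur, drawn with a defined configuration. It carries O6 by a double bond and C8 by a single bond. C8 is the methylene of the allyl group that is attached to sulfur, C2 is the middle carbon of that group and bears one hydrogen, and C5 is the terminal methylene, joined to C2 by the double bond. O6 has no partner other than S1.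

Now read across to the product. C5-O6 forms, and this is the new bond between the oxygen and the terminal carbon of the allyl group. C8-S1 breaks, and the allyl group is lost from sulfur at the carbon that held it. Three further bonds change as drawn: S1-O6 drops to a single bond, C5-C2 drops to a single bond, and C2-C8 rises to a double bond. So one bond forms and one breaks, and the same three carbons now hang from oxygen by their other end, with C8 as the new terminal methylene. O6 stands between S1 and C5, and sulfur has two single bonds.

What else sits at the reacting atoms? The allyl carbons bear hydrogens alone: two on C8, one on C2 and two on C5. The one substituent is on S1, an acetoxymethyl group: a methylene bonded to sulfur, whose oxygen carries the acetyl part of the ester. That group stands on both sides of the arrow with all its bonds as drawn in the reactant.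

Counted from the minimum at the reactant end of the path, the energies are electronic, at B3LYP-D3(BJ)/def2-SVP in the gas phase; how far a bond has come is measured by the share made of its change in Wiberg bond order from end to end of the path. 13.1 kcal/mol up to the saddle point, -12.6 kcal/mol from end to end of the path. The saddle point in numbers: C5-O6 2.11 Å (bond order 0.34) and C8-S1 2.46 Å (bond order 0.36). The 96 steps of its class, computed alike, have a median of 45% for how far the two forming and breaking bonds have come at the saddle point, and eight of ten lie between 39% and 49%; here it is 45% on the mean: this step lies inside that span. Cut in two at their median reaction energy, -10.2 kcal/mol, these steps part so: the more downhill half has its saddle points at a median of 43%, the other half at 47%: in this class the bonds have come less far at the saddle points of the more downhill steps; this step is of the more downhill half. Three classes computed alike, in the order of their median reaction energies, each with that median and with the median of how far the bonds have come at its saddle points: 359 steps of the kind a 1,3-dipolar cycloaddition of an azimine to an alkyne: -50.3 kcal/mol, 30%; this step's own class, 96 steps: -10.2 kcal/mol, 45%; 36 steps of the kind a [2+2] cycloreversion of a beta-lactam to an alkene and an isocyanate: +13.8 kcal/mol, 66%. A next step of this step's class has 6 points to allow for around the class's median: eight of ten or more of its steps keep within that; less far the more downhill that next step is. The def2-SVP basis is too small for the bonds of oxidised sulfur. With the geometries unchanged, a better level, ωB97M-V/def2-TZVP, gives this step a barrier of 25.0 kcal/mol and a reaction energy of -2.8 kcal/mol. At ωB97M-V/def2-TZVP the median reaction energy for this step's class would be about -1 kcal/mol in place of -10.2 kcal/mol. In solution an allylic sulfoxide is as a rule more stable than its sulfenate, so that rearrangement usually runs slightly uphill.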